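Let us start with the ring of atoms in which the bonds change, and we draw the whole step on the board: `C/[N+:7]([O-:6])=[CH:8]/c1cccc(Cl)c1.FC[C:2]#[CH:5]>>C[N:7]1[O:6][C:2](CF)=[CH:5][C@H:8]1c1cccc(Cl)c1`. At the saddle point the reacting atoms form a ring of five atoms: C8, N7, O6, C2 and C5. The step drawn here, read from left to right, is a 1,3-dipolar cycloaddition of a nitrone to an alkyne.

We read the bonds off the two sides. C8-C5 is a new bond. It joins C8, the carbon that carries the chlorinated benzene ring, to C5, the alkyne carbon that bears hydrogen. O6-C2 is the other new bond, and it puts the oxygen on C2, the carbon with the fluoromethyl group. C8-N7 drops to a single bond. C5-C2 is triple on the left and double on the right. The methyl group stays on N7 throughout.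

Now the energies. The saddle point and the minima on both sides are optimised at B3LYP-D3(BJ)/def2-SVP, in the gas phase, and every other level here is a single point on those structures. How high is this saddle point at the level of its own geometry? What do the other levels make of the same structures? What follows is electronic energy at B3LYP-D3(BJ)/def2-SVP in the gas phase, with each barrier counted from the separated molecules, wherever nothing else is named. For the structures on the board, the calculation finds an 8.3 kcal/mol barrier above the separated molecules, in electronic energy at B3LYP-D3(BJ)/def2-SVP in the gas phase.

Next we strip the dispersion term from the level and keep the basis set. That level carries a 16.0 kcal/mol barrier above the separated molecules, in electronic energy at B3LYP/def2-SVP//B3LYP-D3(BJ)/def2-SVP in the gas phase. Then we keep the dispersion term and change the basis set. Here the same saddle point has a 7.3 kcal/mol barrier above the separated molecules, in electronic energy at B3LYP-D3(BJ)/6-31G(d)//B3LYP-D3(BJ)/def2-SVP in the gas phase.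

Now the product side, in the same order of levels. For the step as drawn we have a reaction energy of -46.0 kcal/mol between the separate, relaxed molecules of the two sides, in electronic energy at B3LYP-D3(BJ)/def2-SVP in the gas phase. The level with the dispersion term stripped away comes to a reaction energy of -39.6 kcal/mol between the separate, relaxed molecules of the two sides, in electronic energy at B3LYP/def2-SVP//B3LYP-D3(BJ)/def2-SVP in the gas phase. The level with the other basis set comes to a reaction energy of -47.8 kcal/mol between the separate, relaxed molecules of the two sides, in electronic energy at B3LYP-D3(BJ)/6-31G(d)//B3LYP-D3(BJ)/def2-SVP in the gas phase.

Back at the saddle point, one term of the level remains to be named on its own. At B3LYP-D3(BJ)/def2-SVP, in electronic energy, the D3(BJ) dispersion term lowers the barrier, counted from the separated molecules, by 7.7 kcal/mol.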